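What can be read off the structures as drawn? The starting ring `C[C:8]1=[CH:3][CH2:7][O:6][S@@:1](=O)[CH2:4]1` has six members: S1, C4, C8, C3, C7 and O6. A methyl group sits on C8, which carries a double bond to C3. S1 bears one further oxygen outside the ring, and it is joined to the methylene carbon C4 on one side and to O6 on the other. O6 in turn is bonded to the methylene carbon C7.

Which bonds have to change? The whole event is `C[C:8]1=[CH:3][CH2:7][O:6][S@@:1](=O)[CH2:4]1>>C[C:8]([CH:3]=[CH2:7])=[CH2:4].O=[S:1]=[O:6]`. C4-S1 breaks and C7-O6 breaks, and two molecules leave the scene: `[CH2:7]=[CH:3][C:8](=[CH2:4])C` and `O=S=O`. C4-C8 rises to a double bond, C3-C7 rises to a double bond and S1-O6 rises to a double bond, while C8-C3 drops to a single bond. At the transition state the reacting atoms form a ring of six.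

Where is the fork? The bonds are the same on either branch, and so are the products. One path goes by the name exo and starts from `C[C:8]1=[CH:3][CH2:7][O:6][S@@:1](=O)[CH2:4]1`; the other goes by the name endo and starts from `C[C:8]1=[CH:3][CH2:7][O:6][S@:1](=O)[CH2:4]1`. The two drawings differ only in the configuration written at S1; they are mirror images, and either enantiomer can take either path.

What would one expect from the structures alone? The forecaster reasoned that the oxygen outside the ring could keep a stabilising contact with the emerging diene in the endo arrangement. It thought that the starting ring should already be close to that arrangement, so that the endo branch would need a smaller reorganisation. The forecaster judged that the methyl group on C8 would help either branch alike. The forecaster expected that the endo path would have the lower barrier, and it guessed a small but clear margin.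

For everything that follows, energies are given in electronic energy at ωB97M-V/def2-TZVP//B3LYP-D3(BJ)/def2-SVP in the gas phase, unless something else is named, and a barrier is counted from the reactant at its lowest located minimum. On the order of the two barriers, the blind forecast that the endo path would have the lower barrier holds: the barrier in electronic energy above the reactant at its lowest located minimum at ωB97M-V/def2-TZVP//B3LYP-D3(BJ)/def2-SVP in the gas phase on the endo path, 23.3 kcal/mol, is lower than that on the exo path, 26.3 kcal/mol.

How wide is the separation? In the calculation the barrier in electronic energy above the reactant at its lowest located minimum at ωB97M-V/def2-TZVP//B3LYP-D3(BJ)/def2-SVP in the gas phase of the endo path lies 3.0 kcal/mol below that of the exo path. The blind forecast of 1.5 kcal/mol for the gap by which the endo path would lie below the other, both barriers taken in electronic energy above the reactant at its lowest located minimum at ωB97M-V/def2-TZVP//B3LYP-D3(BJ)/def2-SVP in the gas phase, came out 1.5 kcal/mol too small, which counts as a hit.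

What is the verdict between the branches? By the computed barriers, the endo path is favoured over the exo path, of the paths computed.

Do the end points tell the paths apart? Here the reaction energy in electronic energy between the separate, relaxed molecules of the two sides at ωB97M-V/def2-TZVP//B3LYP-D3(BJ)/def2-SVP in the gas phase on the exo path, 9.5 kcal/mol, and that on the endo path, 9.5 kcal/mol, are about the same.

What do the two saddle points look like from inside? As a matter of definition, the bond orders are of Wiberg's kind, in the IAO basis and the charges are IAO charges, at B3LYP-D3(BJ)/def2-SVP. On the position along the path, the transition state is central in both paths. For the breaking bonds and the atoms at their ends, the two paths are about the same in the share of its change in bond order that C4-S1 has made, the share of its change in bond order that C7-O6 has made, the charge on C4, the charge on C7, the charge on O6 and the charge on S1, all at the transition state.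

What remains of the separation at the level of the geometries themselves? There the barrier in electronic energy above the reactant at its lowest located minimum at B3LYP-D3(BJ)/def2-SVP in the gas phase on the exo path, 21.6 kcal/mol, is higher than that on the endo path, 19.4 kcal/mol.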